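On `C/[N:6]=[N+:3](\C)[N-:5]C(=O)C(F)(F)F` a methyl group sits on N6, another methyl group sits on N3, and a trifluoroacetyl group sits on N5, with its carbonyl carbon bonded straight to that nitrogen. On `CCO[C:8]#[CH:7]` an ethoxy group sits on C8, joined through its oxygen, and C7 carries a hydrogen. The product as drawn is `CCO[C:8]1=[CH:7][N:6](C)[N:3](C)[N:5]1C(=O)C(F)(F)F`.

As drawn, from left to right, this step is a 1,3-dipolar cycloaddition of an azimine to an alkyne.

A synthetic chemist can read a good deal off these drawings with a pencil in hand. The three nitrogens of the first molecule form an open chain: N6 is joined to N3 by a double bond, and N3 is joined to N5 by a single bond. The drawing puts a formal plus charge on N3 and a formal minus charge on N5, so the molecule as a whole is neutral. N6 and N5 are the two ends of the chain, and these are the atoms that meet the alkyne. C7 and C8 are the two alkyne carbons, joined by a triple bond.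

Two bonds form in this step. N6-C7 is one new bond, and N5-C8 is the other. The pairing is plain from the labels: the nitrogen end with the methyl group meets the carbon with the hydrogen, and the nitrogen end with the trifluoroacetyl group meets the carbon with the ethoxy group. Nothing is lost from either molecule, and no bond breaks as drawn. N6-N3 drops to a single bond, and C7-C8 drops to a double bond.

The product has a ring of five atoms, with three nitrogens in a row and a double bond between the two ring carbons. Each ring nitrogen still carries its group from the starting chain. In the ring, the ethoxy carbon C8 stands next to N5, which bears the trifluoroacetyl group, and C7, with its hydrogen, stands next to N6, which bears a methyl group. The formal charges of the chain are gone from the drawn product. At the saddle point the five reacting atoms, N6, N3, N5, C8 and C7, form a ring.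

At B3LYP-D3(BJ)/def2-SVP in the gas phase: electronic energies, counted from the complex of the two partners; a bond's progress is the share made of its change in Wiberg bond order between the path's two ends. The barrier comes to 15.5 kcal/mol, the reaction energy to -49.6 kcal/mol. At the saddle point N6-C7 measures 2.07 Å (bond order 0.37) and N5-C8 measures 2.40 Å (bond order 0.20). 28%: so far, on the mean, the two forming bonds have come at the saddle point; over 158 steps of the class, computed alike, the median is 30%, and the middle eight tenths run from 28% to 32%: this step lies at the lower edge of that span, within a point of its end. Up to a reaction energy of -51.5 kcal/mol, their median, these steps make up the more downhill half, with saddle points at a median of 29%; the other half at 30%: within a point of each other: in this class the two halves do not part; this step is of the less downhill half. From class to class: of the 87 classes computed alike, the third whose median reaction energies are the most downhill (-107.9 kcal/mol to -31.5 kcal/mol) has its classes' saddle points at a median of 27%, the middle third 39%, the third at the uphill end (-9.5 kcal/mol to +39.7 kcal/mol) 51%; this step's class, at -51.5 kcal/mol, is of the first third; for related steps textbooks know this direction, the more downhill the earlier the saddle point, as the Hammond postulate. Eight of ten or more of the steps of this step's class keep within 2 points of its median; allow for as much on a next step of the class.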